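`C[Si:8](C)(C)[C@@H:5]1[CH:7]=[CH:3][CH:6]=[C:9]1F>>C[Si:8](C)(C)[C@H:7]1[CH:5]=[C:9](F)[CH:6]=[CH:3]1`

`C[C:9]1=[CH:6][CH:3]=[CH:7][C@H:5]1[Si:8](C)(C)C>>C[C:9]1=[CH:5][C@H:7]([Si:8](C)(C)C)[CH:3]=[CH:6]1`

Read from left to right, both reactions drawn here are of one class: each is a [1,5]-sigmatropic shift of a silyl group around a cyclopentadiene ring.

The single change between the two structures is the group on C9: a fluorine atom in the fluoro member, a methyl group in the methyl member. Everything else is drawn alike. Each reactant is a cyclopentadiene, a ring of five carbons with two ring double bonds and one saturated ring carbon. In both members that saturated carbon is C5, which carries one hydrogen and a trimethylsilyl group attached through Si8; its ring neighbours are C7 and C9. The ring double bonds are C7-C3 and C6-C9. In both reactions Si8-C7 forms and Si8-C5 breaks, so the silyl group passes from C5 to the adjacent ring carbon C7. C5-C9 rises to a double bond and C3-C6 rises to a double bond, while C7-C3 drops to a single bond and C6-C9 drops to a single bond. The varied group stands on neither carbon that exchanges the silicon: C9 is directly next to C5, the atom that loses its bond to Si8, and two ring bonds from C7. In each product, a cyclopentadiene again, C7 is the saturated ring carbon, carrying its hydrogen and the trimethylsilyl group, and C5 lies between it and C9.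

No structure is optimised anew for either level: the geometries are those of B3LYP-D3(BJ)/def2-SVP; at 1.0 kcal/mol or less a gap counts as too close to call; electronic energy and the gas phase apply to every barrier here; for either member a barrier is the height above the reactant at its lowest located minimum. At B3LYP-D3(BJ)/def2-SVP one finds a barrier of 16.8 kcal/mol for the fluoro member and of 15.5 kcal/mol for the methyl member; the methyl member's is the lower by 1.3 kcal/mol. The fluoro member's barrier stands at 15.0 kcal/mol and the methyl member's at 14.0 kcal/mol at ωB97M-V/def2-TZVP; with 1.0 kcal/mol between the two, the barriers are too close to call. From B3LYP-D3(BJ)/def2-SVP to ωB97M-V/def2-TZVP the fluoro member's barrier moves by -1.8 kcal/mol and the methyl member's by -1.5 kcal/mol; the gap, the methyl member's barrier less the fluoro member's, goes from -1.3 kcal/mol to -1.0 kcal/mol: a move of 0.3 kcal/mol. Across 132 counted pairs of 107 reactions in this class, a single barrier moves by a median of 1.8 kcal/mol, the gap of a pair by a median of 0.6 kcal/mol, signs left aside; eight of ten gaps stay within 1.0 kcal/mol; the order that is called at B3LYP-D3(BJ)/def2-SVP, in 98 pairs, stands at ωB97M-V/def2-TZVP in 96, is turned round in none and is too close to call in 2; the count takes in this pair too. When a further pair of the class is taken up, the gap at ωB97M-V/def2-TZVP is estimated as the gap at B3LYP-D3(BJ)/def2-SVP, plus or minus 1.0 kcal/mol in eight cases of ten; against a gap's 0.6 kcal/mol, a barrier's own median move is 1.8 kcal/mol: twice as much or more; how true either level is lies outside these numbers. The gap of this pair moves by 0.3 kcal/mol, which lies within the 1.0 kcal/mol that covers eight cases of ten; the methyl member has the lower barrier at B3LYP-D3(BJ)/def2-SVP; at ωB97M-V/def2-TZVP the two are too close to call.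

How often such an estimate holds was counted on some computed cases of the class; for further cases it may hold less often.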